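Let us begin with what the forecaster has in front of it: the structures, the bonds that change and the question asked, and not one number from the calculation. We put the reaction on the board: `[H]/N=C(/N1CCC(CC1)Oc1cc[c:1](cc1)[CH:8]Cc1cc2c(ccc(c2)/C(=N/[H])N)cc1)C.N#C[CH:5]=[CH2:4]>>c1(/C(=N/[H])N)ccc2c(c1)cc(cc2)C[C@H:8]([c:1]1ccc(cc1)OC1CCN(/C(=N/[H])C)CC1)[CH2:4][CH:5]C#N`. In kind, the step is an attack of a carbon radical on an alkene bearing an acceptor group. Reading the drawing, C8 of the substrate carries one hydrogen, a methylene group and the ring carbon C1. In the acrylonitrile, C4 is the terminal methylene carbon and C5 bears the cyano group. The bond marked to form is C8-C4.

The forecaster reasoned that the unpaired electron at C8 would spread into the ring through C1. It reasoned that this delocalisation would be largely lost on addition, so the barrier should stand above that of a simple alkyl radical. The forecaster judged C8 fairly nucleophilic and the alkene electron-poor, and it expected charge transfer between them to lower the barrier somewhat. Attack at C4 should be easy, and the cyano group should stabilise the new radical at C5. The forecaster pictured contacts between the acrylonitrile and the polar groups and aromatic surfaces of the substrate. It reasoned that some of these contacts would be lost as the alkene moves to C8, which should add to the barrier. For the forming bond, the forecaster argued that a stabilised radical should give a transition state somewhat tighter than that of a highly reactive alkyl radical.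

Now we need energies. The measure is gas-phase electronic energy, from the two partners' complex. The energies and geometries are those of a neural network potential, OrbMol v2.

How high is the climb to the saddle point? The computation yields a barrier of 12.6 kcal/mol; the blind guess of 11.0 kcal/mol for the barrier was 1.6 kcal/mol too low. Next comes a -12.9 kcal/mol reaction energy between the two end minima. The barrier is counted from a single arrangement and conformer of the partners, and a lower one is not ruled out.

Now the geometry, beginning with the alkene. Here we read a C4-C5 distance of 1.33 Å in the path's first minimum, a C4-C5 distance of 1.37 Å at the saddle point and a C4-C5 distance of 1.49 Å at the end of the path. On the substrate side we have C1-C8 of length 1.41 Å at the path's start, a C1-C8 distance of 1.44 Å at the saddle and a C1-C8 distance of 1.51 Å in the path's last minimum.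

That leaves the bond that forms. The computed structures give C8-C4 of length 1.55 Å at the path's product end. We finish with C8-C4 at 2.19 Å at the saddle; the guess of 2.27 Å for C8-C4 was 0.08 Å too long. The potential was trained to match ωB97M-V in def2-TZVPD.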